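`O=[c:2]1[o:6][n:5][c:4](-[c:7]2ccc(-c3ccccc3)nc2)[o:3]1`

C7-N5, C7-C4, N5-O6 and C2-O3 are the bonds to sort out in this reaction: `O=[c:2]1[o:6][n:5][c:4](-[c:7]2ccc(-c3ccccc3)nc2)[o:3]1>>O=[C:2]=[O:6].c1ccc(-c2cc[c:7]([N:5]=[C:4]=[O:3])cn2)cc1`. As drawn, from left to right, this step is a loss of carbon dioxide from a dioxazolone to an isocyanate (the Lossen type).

On the left stands one molecule, a five-membered ring built from two carbons, two oxygens and one nitrogen, with a carbonyl on one ring carbon and a phenylpyridine on the other. On the right stand two molecules: carbon dioxide and the isocyanate of that same phenylpyridine. One bond forms and three break. The new bond is C7-N5, which puts the pyridine carbon C7 straight onto the nitrogen. C7-C4 is lost, and with it the one link between the pyridine and the carbon C4. N5-O6 breaks, which opens the ring between its nitrogen and one of its oxygens. C2-O3 breaks as well, and that cut separates the carbonyl carbon C2 from the atoms of the isocyanate. C2, O6 and the carbonyl oxygen make up the carbon dioxide, in which O6-C2 rises to a double bond. C4, O3 and N5 make up the isocyanate group, in which C4-O3 rises to a double bond. C7 is a carbon of the pyridine ring, with the ring nitrogen meta to it and the phenyl group para to it. None of the reacting atoms bears a hydrogen.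

Each reaction energy is the difference between the separate, relaxed molecules of the two sides: what the product side has, less what the reactant side has; everything here is at B3LYP-D3(BJ)/def2-SVP in the gas phase, the geometries and harmonic frequencies too; the class is one in which one molecule becomes two; 298.15 K, every species an ideal gas at 1 atm. For this step the calculation gives a reaction energy of -41.3 kcal/mol in electronic energy and of -55.9 kcal/mol in free energy: its correction is -14.6 kcal/mol. -13.1 kcal/mol is the entropy term by itself: splitting one molecule into two trades vibration for translation and rotation; zero-point energy and thermal enthalpy make up the other -1.5 kcal/mol of the correction. Over 8,144 computed steps of every class in which one molecule becomes two (up to 24 non-hydrogen atoms), -15.1 kcal/mol is the median correction, and from -17.1 kcal/mol to -13.3 kcal/mol lie four in five; a step of an unknown class can go by this: take 15.1 kcal/mol off its electronic reaction energy, give or take 2.0 kcal/mol. The margin is too narrow for some kinds of splitting, though, which take off about 18 kcal/mol. Within the class, over 256 counted steps, the correction has its median at -14.1 kcal/mol; -14.6 kcal/mol to -13.7 kcal/mol holds four of five; the step told here stands at the lower end of that range. For a further step of the class: take 14.1 kcal/mol off its electronic reaction energy to obtain the one in free energy; margin 0.5 kcal/mol, as far as that range reaches from the median; neither margin says how accurate a reaction energy is at this level: each measures the spread of the correction. On this step, by the count of molecules alone, -41.3 kcal/mol less 15.1 kcal/mol gives -56.4 kcal/mol, 0.5 kcal/mol from the computed -55.9 kcal/mol: inside the count's margin of 2.0 kcal/mol. With the class known, -41.3 kcal/mol less 14.1 kcal/mol comes to -55.4 kcal/mol, which leaves 0.5 kcal/mol to the computed -55.9 kcal/mol, inside the class's margin of 0.5 kcal/mol; on this step neither rule is the closer.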